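Notes for later, one step only. Reactant end of the path, nothing changed yet, two separate molecules. On the left, `C=CC[N+:6](=[CH2:9])[O-:3]`: N6 carries the formal positive charge and holds three groups, namely a double bond to the methylene carbon C9, a single bond to O3, which carries the formal negative charge, and an allyl group. On the right, `CC(=O)N(C)[CH:4]=[CH2:1]`: a terminal methylene carbon C1 double-bonded to C4, and C4 bears the nitrogen of an amide that also has a methyl and an acetyl group on it.

Where it goes: `C=CC[N:6]1[CH2:9][CH2:1][C@@H:4](N(C)C(C)=O)[O:3]1`. Reading around the ring of that drawing gives N6, C9, C1, C4, O3 and back to N6, a ring of five atoms, with the amide nitrogen on C4 and the allyl group on N6. O3 is now bonded to both N6 and C4, and C1 to both C9 and C4. C9 and C1 are both methylene carbons in the ring, and C4 is a stereocentre as drawn. The formal charges are gone from the drawing.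

Two bonds form: C9-C1 and O3-C4. C9-N6 drops to a single bond, and C1-C4 drops to a single bond. N6-O3 is drawn single on both sides. The allyl double bond stands unchanged on both sides of the drawing.

As drawn, from left to right, this step is a 1,3-dipolar cycloaddition of a nitrone to an alkene.

Bookkeeping for everything below: unless the sentence names something else, read every energy as electronic energy at B3LYP-D3(BJ)/def2-SVP in the gas phase and every barrier as measured from the complex of the two partners. Also, by bond order is meant the Wiberg bond order in the IAO basis.

The atoms to keep an eye on from here are C9 and C1 on one side, O3 and C4 on the other, the pairs that the new bonds join. Once 1% of the stretch of the path in which the bonds change lies behind, the electronic energy at B3LYP-D3(BJ)/def2-SVP in the gas phase has come to 5.7 kcal/mol above the complex of the two partners; C9-C1 measures 2.78 Å (bond order 0.05), O3-C4 measures 2.65 Å (0.04).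

Where does the transition state lie? The transition state lies at 45% of the stretch of the path in which the bonds change. How high is it? The calculation finds a barrier that comes to 15.0 kcal/mol in electronic energy above the complex of the two partners at B3LYP-D3(BJ)/def2-SVP in the gas phase. Next to that stands a barrier that comes to 18.5 kcal/mol in electronic energy above the complex of the two partners at ωB97M-V/def2-TZVP//B3LYP-D3(BJ)/def2-SVP in the gas phase. How far have the bond changes come at that saddle point? Judged by how far the bond changes have come at the transition state, 37% on average (under 40% early, over 60% late), the transition state is early; the per cent of the stretch says where it lies on the way, which is another measure. The path has a single stage.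

On the other side of the saddle point, look at C9-C1 and O3-C4 again. Once 99% of the stretch of the path in which the bonds change lies behind, the electronic energy at B3LYP-D3(BJ)/def2-SVP in the gas phase has come to 15.1 kcal/mol below the complex of the two partners; C9-C1 measures 1.56 Å (bond order 0.97), O3-C4 measures 1.58 Å (0.83). The point at 99% of that stretch is not the path's end: its energy stands 4.5 kcal/mol above the minimum at the product end of the path. For the step as a whole, the calculation gives a reaction energy that comes to -19.6 kcal/mol in electronic energy between the minima at the two ends of the path at B3LYP-D3(BJ)/def2-SVP in the gas phase. The transition state computed for this step is the endo one; the exo one lies lower in energy.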